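Which groups sit on the reacting atoms, and next to them, in `COc1cccc(-c2ccc[c:1]([N+:7]#[C-:8])c2)c1>>COc1cccc(-c2ccc[c:1]([C:8]#[N:7])c2)c1`?

As drawn, from left to right, this step is a rearrangement of an isocyanide to a nitrile.

What does the reactant consist of? It has two six-membered aromatic carbon rings, joined by a single carbon-carbon bond. One ring carries a methoxy group, an oxygen on the ring with a methyl group on that oxygen, and one ring carbon stands between the carbon of the methoxy group and the carbon of the link. The other ring carries the isocyano group on C1, and here too one ring carbon stands between C1 and the link. Each ring has four ring hydrogens.

What sits at the reacting atoms? C1 is a ring carbon, and both of its ring neighbours bear a hydrogen. Outside the ring, C1 is bonded to N7. N7 is joined to C8 by a triple bond, and C8 is the end of the group, with nothing further on it. As drawn, N7 has a formal positive charge and C8 a formal negative charge.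

Which bonds change? Two bonds change: C1-C8 forms and C1-N7 breaks. The triple bond of the group stands on both sides of the arrow, and both rings and the methoxy group are drawn alike on both sides. Reactant and product hold the same atoms.

What is new in the product? C1 now bears C8, and N7 stands at the end of the group: this is the cyano group of `COc1cccc(-c2cccc(C#N)c2)c1`, drawn with no formal charges.

Geometries from B3LYP-D3(BJ)/def2-SVP; on them electronic energies in the gas phase, barriers from the reactant at its lowest located minimum.

+0.2 kcal/mol: by so much this step's barrier moves from B3LYP/def2-SVP, 41.9 kcal/mol, to B3LYP-D3(BJ)/def2-SVP, 42.1 kcal/mol.

Among the 192 steps of its class computed alike the median move is +0.2 kcal/mol; between -0.1 kcal/mol and +0.4 kcal/mol lie eight of ten: this step lies inside that span.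

The class's median move, +0.2 kcal/mol, is small: what counts on a next step of this class computed alike is the allowance: the barrier at B3LYP/def2-SVP with the median added came within 0.3 kcal/mol of the barrier at B3LYP-D3(BJ)/def2-SVP in eight of ten or more of these steps.

For this step too the sum came within the allowance: 42.1 kcal/mol, 0.0 kcal/mol from its barrier at B3LYP-D3(BJ)/def2-SVP.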